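Notes for later, on one step, drawn with its labels: `C1CC1[N+:8](=[CH2:1])[O-:6].c1cncc(C[C:4]#[CH:5])c1>>c1cncc(C[C:4]2=[CH:5][CH2:1][N:8](C3CC3)[O:6]2)c1`.

The forecaster pictured a compact dipole at first sight, one with an unsubstituted carbon end and a cyclopropyl group on nitrogen.

The step drawn here, read from left to right, is a 1,3-dipolar cycloaddition of a nitrone to an alkyne. Partner A is `[CH2:1]=[N+:8]([O-:6])C1CC1`, which bears C1, O6 and N8, and partner B is `[CH:5]#[C:4]Cc1cccnc1`, which bears C4 and C5.

Reading the drawing: in partner A, C1 is a methylene end double-bonded to N8, N8 carries the formal positive charge and the cyclopropyl group, and O6 carries the formal negative charge. In partner B, C5 is the terminal alkyne carbon and C4 is the internal one, which holds the methylene link to the pyridine ring. Two bonds form. C1-C5 joins the methylene end to the terminal carbon, and O6-C4 joins the oxygen to the internal carbon. C1-N8 drops to a single bond. The product is a five-membered ring through C4, C5, C1, N8 and O6, with C4 and C5 double-bonded and the pyridylmethyl group on C4.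

What should the saddle point look like from that drawing alone? The forecaster expected a shorter C1-C5 distance than O6-C4 distance, because it mistakenly took the nitrone carbon to carry the larger coefficient in the dipole's highest occupied orbital (in a nitrone the oxygen does) and because the terminal alkyne carbon should offer the better overlap. The forecaster argued that an alkyne should be a sluggish partner here. It reasoned that the alkyl-type group on the alkyne would activate only weakly. The forecaster assumed that bringing two molecules together would add a free-energy penalty on top. The forecaster inferred a figure for the free-energy barrier from those points. The forecaster expected both forming bonds to stay long relative to their final values and the alkyne to stay only slightly bent. It concluded that the transition state should sit early on the path to the ring.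

Now the calculation. The level is ωB97M-V/def2-TZVP//B3LYP-D3(BJ)/def2-SVP in the gas phase, the energies are given in free energy (harmonic, 1 atm) and a barrier is counted from the separated molecules, unless something else is named. Bond orders are Wiberg bond orders in the IAO basis and charges are IAO charges, at B3LYP-D3(BJ)/def2-SVP.

How high is the climb? The opening number is a 4.8 kcal/mol barrier at B3LYP-D3(BJ)/def2-SVP in the gas phase, in electronic energy, above the separated molecules. Next comes a 25.1 kcal/mol barrier at ωB97M-V/def2-TZVP//B3LYP-D3(BJ)/def2-SVP in the gas phase, in free energy (harmonic, 1 atm), above the separated molecules. The blind forecast of 24.5 kcal/mol for the barrier in free energy (harmonic, 1 atm) above the separated molecules at ωB97M-V/def2-TZVP//B3LYP-D3(BJ)/def2-SVP in the gas phase came out 0.6 kcal/mol too low, which counts as a hit. Across the whole step the calculation reaches a reaction energy of -37.2 kcal/mol at ωB97M-V/def2-TZVP//B3LYP-D3(BJ)/def2-SVP in the gas phase, in free energy (harmonic, 1 atm), between the separate, relaxed molecules of the two sides. The path runs in one stage.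

Where does the cost of the climb sit? The saddle point asks for 12.6 kcal/mol of electronic energy to distort partner A into its transition-state shape at B3LYP-D3(BJ)/def2-SVP in the gas phase. Partner B in turn needs 10.3 kcal/mol of electronic energy to distort partner B into its transition-state shape at B3LYP-D3(BJ)/def2-SVP in the gas phase. Against these two stands an electronic interaction energy of -18.0 kcal/mol between the two distorted partners at the transition state at B3LYP-D3(BJ)/def2-SVP in the gas phase.

Next, the frontier orbitals of the separate molecules. One partner brings the HOMO of partner A at -6.1 eV at B3LYP-D3(BJ)/def2-SVP and the LUMO of partner A at -0.7 eV at B3LYP-D3(BJ)/def2-SVP. The other brings the HOMO of partner B at -6.9 eV at B3LYP-D3(BJ)/def2-SVP and the LUMO of partner B at -0.9 eV at B3LYP-D3(BJ)/def2-SVP. Across the pair, the gap from the HOMO of partner A to the LUMO of partner B at B3LYP-D3(BJ)/def2-SVP, 5.3 eV, is smaller than the gap from the HOMO of partner B to the LUMO of partner A at B3LYP-D3(BJ)/def2-SVP, 6.2 eV.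

What about charge? The saddle point carries a net charge of 0.01 e on partner A at the transition state and a net charge of -0.01 e on partner B at the transition state. On the carbon end of the dipole the path opens with -0.25 e on C1 at the reactant end of the path, and then comes -0.18 e on C1 at the transition state. The oxygen end opens with -0.53 e on O6 at the reactant end of the path, and then comes -0.47 e on O6 at the transition state.

Now the geometry of the two new bonds. They settle with a C1-C5 distance of 1.51 Å at the product end of the path and an O6-C4 distance of 1.37 Å. The optimised saddle point has a C1-C5 distance of 2.13 Å at the transition state. The forecast of 2.20 Å for C1-C5 came out 0.07 Å too long, which counts as a hit. On the oxygen side the same structure has an O6-C4 distance of 2.20 Å. The forecast of 2.40 Å for O6-C4 came out 0.20 Å too long.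

How far have the bonds come? The saddle point shows a C1-C5 bond order of 0.38 and an O6-C4 bond order of 0.27. Among the old bonds it shows a C1-N8 bond order of 1.38, a C5-C4 bond order of 2.49 and an N8-O6 bond order of 1.23. C1-C5 stands at 37% of its change in bond order, and O6-C4 stands at 26% of its change in bond order. On average the two forming bonds stand at 32% of their change in bond order. The blind forecast that the transition state would be early holds: the saddle point is early.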